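I take the bonds that change in `O=[C:7]1[CH2:1][C@@H:2](c2cccc(F)c2)[CH2:6]1>>O=[C:7]=[CH2:1].Fc1cccc([CH:2]=[CH2:6])c1`. C1-C2 breaks. C6-C7 breaks. C1-C7 rises to a double bond, and C2-C6 rises to a double bond. The reactant is a ketone with a four-membered ring. C7 carries the oxygen, and C2 carries the fluorophenyl ring. C1 and C7 end up in `C=C=O`. C2 and C6 end up in `C=Cc1cccc(F)c1`. As drawn, from left to right, this step is a [2+2] cycloreversion of a cyclobutanone to a ketene and an alkene.

Now I ask what stands between these two sides. How high is the saddle point? If I change the kind of energy, where does that height go? If I keep the geometries and change the level, what then? And what does a continuum solvent do to it? I will take these in that order and settle each one before the next.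

I fix the convention now: the level is ωB97M-V/def2-TZVP//B3LYP-D3(BJ)/def2-SVP in the gas phase and the energies are given in electronic energy, unless something else is named; a barrier is counted from the reactant at its lowest located minimum. I start from the bare electronic climb, and the calculation finds a barrier in electronic energy above the reactant at its lowest located minimum at ωB97M-V/def2-TZVP//B3LYP-D3(BJ)/def2-SVP in the gas phase that comes to 49.7 kcal/mol.

I step on to the zero-point correction, which brings a barrier in electronic energy with zero-point energy above the reactant at its lowest located minimum at ωB97M-V/def2-TZVP//B3LYP-D3(BJ)/def2-SVP in the gas phase that comes to 47.7 kcal/mol. Enthalpy is my next stop, with a barrier in enthalpy above the reactant at its lowest located minimum at ωB97M-V/def2-TZVP//B3LYP-D3(BJ)/def2-SVP in the gas phase that comes to 47.8 kcal/mol. Now I turn to free energy, and the harmonic treatment places a barrier in free energy (harmonic, 1 atm) above the reactant at its lowest located minimum at ωB97M-V/def2-TZVP//B3LYP-D3(BJ)/def2-SVP in the gas phase that comes to 48.2 kcal/mol on my page. I change the treatment of the low modes and arrive at a barrier in free energy (low modes after Grimme, 1 atm) above the reactant at its lowest located minimum at ωB97M-V/def2-TZVP//B3LYP-D3(BJ)/def2-SVP in the gas phase that comes to 47.8 kcal/mol.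

One choice remains. A standard state is the reference pressure or concentration at which every species is taken to stand when its free energy is quoted. I move to the molar state with the harmonic treatment and write down a barrier in free energy (harmonic, 1 M) above the reactant at its lowest located minimum at ωB97M-V/def2-TZVP//B3LYP-D3(BJ)/def2-SVP in the gas phase that comes to 48.2 kcal/mol. With the low modes treated after Grimme again, I reach a barrier in free energy (low modes after Grimme, 1 M) above the reactant at its lowest located minimum at ωB97M-V/def2-TZVP//B3LYP-D3(BJ)/def2-SVP in the gas phase that comes to 47.8 kcal/mol.

I also check this whole change of kind at the geometry's own level. Going from electronic energy to free energy (low modes after Grimme, 1 M) at B3LYP-D3(BJ)/def2-SVP in the gas phase lowers the barrier, counted from the reactant at its lowest located minimum, by 1.9 kcal/mol.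

Now I hold the structures still and change only the method. On the geometries optimised at B3LYP-D3(BJ)/def2-SVP, the saddle point's and those of the minima on both sides, the barrier in electronic energy above the reactant at its lowest located minimum in the gas phase comes to 40.6 kcal/mol at B3LYP-D3(BJ)/def2-SVP, 40.5 kcal/mol at B3LYP-D3(BJ)/6-31G(d), 50.2 kcal/mol at M06-2X/6-31G(d) and 49.7 kcal/mol at ωB97M-V/def2-TZVP. I compare each new entry with the geometry's own level, one at a time. In electronic energy in the gas phase, the change from B3LYP-D3(BJ)/def2-SVP to B3LYP-D3(BJ)/6-31G(d)//B3LYP-D3(BJ)/def2-SVP moves the barrier, counted from the reactant at its lowest located minimum, by 0.1 kcal/mol, which counts as about the same. The second comparison is the one I note down next: in electronic energy in the gas phase, the change from B3LYP-D3(BJ)/def2-SVP to M06-2X/6-31G(d)//B3LYP-D3(BJ)/def2-SVP raises the barrier, counted from the reactant at its lowest located minimum, by 9.6 kcal/mol.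

The solvent question is what I have left, and I take it model by model. I begin with going from the gas phase to a conductor-like polarizable continuum model of acetonitrile at B3LYP-D3(BJ)/def2-SVP, in electronic energy, lowers the barrier, counted from the reactant at its lowest located minimum, by 1.9 kcal/mol. I move one entry on: going from the gas phase to the SMD (solvation model based on density) continuum model of acetonitrile at B3LYP-D3(BJ)/def2-SVP, in electronic energy, moves the barrier, counted from the reactant at its lowest located minimum, by 0.8 kcal/mol, which counts as about the same. Then I change the solvent itself: going from the gas phase to a conductor-like polarizable continuum model of toluene at B3LYP-D3(BJ)/def2-SVP, in electronic energy, moves the barrier, counted from the reactant at its lowest located minimum, by 1.0 kcal/mol, which counts as about the same. My final swap of model gives this entry: going from the gas phase to the SMD (solvation model based on density) continuum model of toluene at B3LYP-D3(BJ)/def2-SVP, in electronic energy, moves the barrier, counted from the reactant at its lowest located minimum, by 0.5 kcal/mol, which counts as about the same.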